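Which bonds change in the step `[c:6]1c(c([N+]([O-])=O)cc(Br)c1OC[CH:5]=[CH2:1])[C@H]1S(=O)(=O)C[C@H](CS1(=O)=O)C(C)(C)C>>O=S1(C[C@H](C(C)(C)C)CS(=O)(=O)[C@@H]1c1[c:6]2c(c(Br)cc1[N+](=O)[O-])OC[C@H:5]2[CH2:1])=O`, how long are they at the saddle point, and how high does the barrier lie?

The bond that has to be made is C5-C6, and no drawn bond has to break outright. C1-C5, the double bond of the allyl group in the reactant, turns into a single bond in the product. As drawn, C6 is the aromatic ring carbon with the unpaired electron, and in the product the unpaired electron stands on C1, a methylene end. The step is an attack of an aryl radical on an allyl group that makes a five-membered ring.

C5 is the inner carbon of the allyl group, joined through a methylene group to an oxygen on the aromatic ring. C6 lies between the ring carbon that carries this oxygen and the ring carbon that carries a second ring, which holds two sulfonyl groups and a tert-butyl group. The bromine and the nitro group stand one carbon further out on either side. How far apart are C5 and C6 in the transition structure, and how long is C1-C5 there?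

The double bond of the allyl group has a C1-C5 separation of 1.32 Å at the start of the path. The forming bond stands as C5-C6 at 2.30 Å at the saddle, beside C1-C5 at 1.35 Å in the transition structure. The closed ring carries C5-C6 measuring 1.54 Å at the path's product end, with a C1-C5 length of 1.49 Å at the product end of the path.

How large is the barrier, and where does the step finish? For the energies, the scale is gas-phase free energy (low modes after Grimme, at 298 K and 1 atm), from the starting minimum. Both energies and geometries are those of a neural network potential named OrbMol v2. This step has a barrier of 5.4 kcal/mol. For its balance, the calculation puts a reaction energy of -24.8 kcal/mol between the two end minima. The path was traced from a single initial conformer. The potential was trained to match ωB97M-V in def2-TZVPD.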